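We have two dienes on the board, `C=CC(=C)Br` and `C=CC(=C)C(C)(C)C`, each paired with the aldehyde `O=CCF`. The bromo member, as drawn, is `Br[C:6]([CH:9]=[CH2:4])=[CH2:1].FC[CH:3]=[O:2]>>FC[C@H:3]1[CH2:4][CH:9]=[C:6](Br)[CH2:1][O:2]1`. The bromine sits on C6, and in the tert-butyl member a tert-butyl group sits on that atom. C6 stands next to C1, one end of the diene, and the other end, C4, is reached through C9. C3 is the carbonyl carbon and it bears the fluoromethyl group. Two bonds form, C4-C3 and C1-O2, closing a ring of six atoms. In that ring C9-C6 rises to a double bond, and C4-C9, C6-C1 and C3-O2 each drop to a single bond. C6 takes on no new bond, and the group we vary stands right beside the reacting atom C1.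

What would one expect from these structures? The forecaster reasoned that the occupied orbital of the diene would donate into the carbonyl. It reasoned that a tert-butyl group would raise that orbital, while bromine would leave the diene less nucleophilic. The forecaster expected the tert-butyl group to push the diene toward the reactive cisoid arrangement, and the bromo diene would pay the usual cost of rotating into it. The forecaster concluded that the tert-butyl member would have the lower endo barrier and that both effects would feed the gap.

Energies are given in electronic energy at ωB97M-V/def2-TZVP//B3LYP-D3(BJ)/def2-SVP in the gas phase and a barrier is counted from the separated molecules, unless something else is named. The blind forecast that the tert-butyl member would have the lower barrier holds: the barrier in electronic energy above the separated molecules at ωB97M-V/def2-TZVP//B3LYP-D3(BJ)/def2-SVP in the gas phase for the tert-butyl member, 20.5 kcal/mol, is lower than that for the bromo member, 23.3 kcal/mol. On the size of the difference, the blind forecast of 2.5 kcal/mol for the gap by which the tert-butyl member would lie below the other, both barriers taken in electronic energy above the separated molecules at ωB97M-V/def2-TZVP//B3LYP-D3(BJ)/def2-SVP in the gas phase, came out 0.3 kcal/mol too small, which counts as a hit. Going from the bromo group to the tert-butyl group on C6, the barrier in electronic energy above the separated molecules at ωB97M-V/def2-TZVP//B3LYP-D3(BJ)/def2-SVP in the gas phase of the tert-butyl member lies 2.8 kcal/mol below that of the bromo member.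

Now we turn to the two transition states. In both members the reacting atoms form a ring of six atoms, and both are endo. The group stands next to C1, so we look at C1-O2, and then at C4-C3 on the other end of the diene. By bond order is meant the Wiberg bond order in the IAO basis, by charge the IAO charge, at B3LYP-D3(BJ)/def2-SVP. Setting the two members side by side, the two members are about the same in the share of its change in bond order that C4-C3 has made, the share of its change in bond order that C1-O2 has made, the charge on C4, the charge on C1, the charge on C3 and the charge on O2, all at the transition state. As for the place of the saddle point on the path, the transition state is central in both members.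

Where does the step end? We draw the two products, `FC[C@H]1CC=C(Br)CO1` and `CC(C)(C)C1=CC[C@@H](CF)OC1`. Here the reaction energy in electronic energy between the separate, relaxed molecules of the two sides at ωB97M-V/def2-TZVP//B3LYP-D3(BJ)/def2-SVP in the gas phase for the tert-butyl member, -32.7 kcal/mol, is lower than that for the bromo member, -30.9 kcal/mol. Then the board takes a further pair of barriers: the barrier in electronic energy above the separated molecules at B3LYP-D3(BJ)/def2-SVP in the gas phase for the tert-butyl member, 13.2 kcal/mol, is lower than that for the bromo member, 17.0 kcal/mol.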